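`N#CC/[CH:5]=[CH:7]\[CH2:1][SiH3:4]`

A: Si4-C5 has to be made and Si4-C1 has to be broken in `N#CC/[CH:5]=[CH:7]\[CH2:1][SiH3:4]>>N#CC[C@@H:5]([CH:7]=[CH2:1])[SiH3:4]`.

B: Walk me through the left side.

A: The silyl group, Si4, sits on C1, a methylene carbon. C1 is bonded to C7, and C7 carries a double bond to C5. C5 is bonded in turn to a methylene carbon that bears the cyano group. C5 and C7 have one hydrogen each, C1 has two, and Si4 has three.

B: Now the right side.

A: There Si4 sits on C5, and C5 is also bonded to C7 and to the cyanomethyl arm. C7 and C1 make up a terminal vinyl group. C5 now carries four different groups: hydrogen, silyl, vinyl and cyanomethyl.

B: Then C1-C7 rises to a double bond and C7-C5 drops to a single bond, as drawn. Silicon moves from one end of the three-carbon unit C1, C7, C5 to the other, and the cyano group stays as drawn on both sides.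

A: The step drawn here, read from left to right, is a 1,3-silyl shift of an allylsilane.

B: Then state the terms for the numbers.

A: The setting, unless another is named: electronic energy, B3LYP-D3(BJ)/def2-SVP, the gas phase, with a barrier measured from the minimum at the reactant end of the path. Charges are IAO charges and bond orders are Wiberg bond orders in the IAO basis.

B: Take Si4 on the climb. How far does it stand from C5 and from C1, and at what energy?

A: In the calculation, the point at 26% of the stretch of the path in which the bonds change has an electronic energy at B3LYP-D3(BJ)/def2-SVP in the gas phase of 39.8 kcal/mol above the minimum at the reactant end of the path, with 2.57 Å for Si4-C5 (bond order 0.08), 2.13 Å for Si4-C1 (0.63).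

B: Where does the transition state lie?

A: The transition state lies at 51% of the stretch of the path in which the bonds change.

B: How high is it?

A: The calculation arrives at a 51.0 kcal/mol barrier at B3LYP-D3(BJ)/def2-SVP in the gas phase, in electronic energy, above the minimum at the reactant end of the path. Beside it stands a 49.1 kcal/mol barrier at ωB97M-V/def2-TZVP//B3LYP-D3(BJ)/def2-SVP in the gas phase, in electronic energy, above the minimum at the reactant end of the path.

B: How much of their change in bond order have Si4-C5 and Si4-C1 made there, on average?

A: The two forming and breaking bonds have made 49% of their change in bond order at the transition state, on average: by that measure (under 40% early, over 60% late) it is central; where it lies on the way, in per cent of the stretch, is another measure. The path runs in one stage.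

B: Stay with Si4 past the crest. How far does it stand from C5 and from C1 there, and at what energy?

A: On that side of the crest, the point at 97% of the stretch of the path in which the bonds change has an electronic energy at B3LYP-D3(BJ)/def2-SVP in the gas phase of 24.1 kcal/mol above the minimum at the reactant end of the path, with 2.00 Å for Si4-C5 (bond order 0.79), 2.81 Å for Si4-C1 (0.04). From the point at 97% of that stretch the energy has 21.6 kcal/mol yet to fall to the minimum at the product end of the path. The step comes out at a 2.5 kcal/mol reaction energy at B3LYP-D3(BJ)/def2-SVP in the gas phase, in electronic energy, between the minima at the two ends of the path.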